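I start with the bonds I have to make in `[N-:3]=[N+:8]=[O:6].C[C:5]#[C:4]c1ccoc1>>C[c:5]1[o:6][n:8][n:3][c:4]1-c1ccoc1`: O6-C5 and N3-C4. Those are the two that form. The drawing marks no bond as breaking. Now I read the partners. The three-atom chain runs N3, N8, O6. N3 carries the formal minus charge and N8 the formal plus charge. O6 is the other terminus, with no formal charge. In the alkyne, C5 and C4 are joined by a triple bond. C5 carries a methyl group. C4 carries the furan ring. So O6 goes to the carbon with the methyl group, and N3 goes to the carbon with the furan ring. I commit to that connectivity.

The new ring has five atoms: C5, O6, N8, N3, C4. O6-N8, N8-N3 and C5-C4 stand in that ring too, between the same atoms as in the reactants. In the drawn ring, C5 has O6, C4 and the methyl group as neighbours. C4 has N3, C5 and the furan ring as neighbours. N8 has N3 and O6 as neighbours in both drawings. The furan ring keeps its atoms, and no hydrogen moves. I have the structures straight now.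

The step drawn here, read from left to right, is a 1,3-dipolar cycloaddition of nitrous oxide to an alkyne.

I fix my terms now. The setting, unless another is named: electronic energy, B3LYP-D3(BJ)/def2-SVP, the gas phase, with a barrier measured from the complex of the two partners. The bond orders are of Wiberg's kind, in the IAO basis and the charges are IAO charges.

I go along the path and look at the pairs O6, C5 and N3, C4. In the calculation, once 24% of the stretch of the path in which the bonds change lies behind, the electronic energy at B3LYP-D3(BJ)/def2-SVP in the gas phase has come to 27.5 kcal/mol above the complex of the two partners; O6-C5 measures 2.23 Å (bond order 0.19), N3-C4 measures 2.14 Å (0.27).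

Where does the transition state lie? The transition state is reached at 32% of the stretch of the path in which the bonds change.

How high is it? The calculation gives a 28.2 kcal/mol barrier in electronic energy above the complex of the two partners at B3LYP-D3(BJ)/def2-SVP in the gas phase. Beside it stands a 31.9 kcal/mol barrier in electronic energy above the complex of the two partners at ωB97M-V/def2-TZVP//B3LYP-D3(BJ)/def2-SVP in the gas phase.

How far along are the two forming bonds at the transition state? Early or late is judged here by the bond orders: on average the two forming bonds have come 26% of their way at the transition state (early under 40%, late over 60%), which makes it early; the place on the way, in per cent of the stretch, is a second measure.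

The path runs in one stage.

I return to O6-C5 and N3-C4. On the computed path, once 99% of the stretch of the path in which the bonds change lies behind, the electronic energy at B3LYP-D3(BJ)/def2-SVP in the gas phase has come to 29.9 kcal/mol below the complex of the two partners; O6-C5 measures 1.40 Å (bond order 1.09), N3-C4 measures 1.42 Å (1.17). One caution: the point at 99% of that stretch is not the path's end: its energy stands 9.5 kcal/mol above the minimum at the product end of the path. The step comes to a -39.4 kcal/mol reaction energy in electronic energy between the minima at the two ends of the path at B3LYP-D3(BJ)/def2-SVP in the gas phase.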